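Look at what sits on the reacting atoms in `CC(C)C[CH2:3][N+:2]#[C-:1]>>CC(C)C[CH2:3][C:1]#[N:2]`. As drawn, from left to right, this step is a rearrangement of an isocyanide to a nitrile.

Start on the left, with C3. What does it carry? C3 is a methylene carbon: it has two hydrogens, a bond to N2 and a bond to the next carbon of the chain. That next carbon is a second methylene group, and it is joined to a carbon with one hydrogen and two methyl groups, the branch point of the chain. Counted with its two methyl groups, the alkyl chain has five carbons, and C3 is the one atom of the chain that takes part in a bond change.

Now N2 and C1. N2 has two neighbours: C3, by a single bond, and C1, by a triple bond. What are the formal charges? As drawn, N2 bears a plus charge and C1 a minus charge. C1 is the terminal atom of the molecule, and the triple bond to N2 is its one bond. The chain is joined to C1 through N2 alone.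

Which bonds have to change? Read the labels on the two sides, and you find two. C3-C1 forms. C3-N2 breaks. The triple bond between C1 and N2 is drawn on both sides. The branch point and the two methyl groups are drawn alike on both sides as well. How many molecules take part? One stands on the left and one on the right, and they hold the same atoms.

What is new in the product? C3 now bears C1 where it bore N2, C1 is bonded to both C3 and N2, N2 is the terminal atom, and the two formal charges are gone.

Counted from the reactant at its lowest located minimum; in this class one molecule passes through the saddle point; all at B3LYP-D3(BJ)/def2-SVP, geometries and harmonic frequencies too, as an ideal gas at 298.15 K and 1 atm. Added here are the changes in zero-point energy and thermal enthalpy and the entropy term, which is minus the temperature times the change in entropy. This reaction's barrier: 43.2 kcal/mol in electronic energy, 41.5 kcal/mol in free energy; the correction is -1.7 kcal/mol. Four in five of 192 counted reactions of the class show a correction from -1.9 kcal/mol to -1.3 kcal/mol, median -1.5 kcal/mol; here it lies inside that range. Among these reactions a correction of -1.5 kcal/mol brought the electronic barrier to the one in free energy, within a margin of 0.4 kcal/mol, in at least four cases in five. Here: 41.7 kcal/mol with the median correction, 41.5 kcal/mol by the calculation: 0.2 kcal/mol apart, inside the margin.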